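In both reactions the alkene partner is `C1=COCC1`, and the difference lies in the dipole. The cyclopropyl member is drawn as `C1CC1[N+:7](=[CH2:4])[O-:5].C1C[CH:1]=[CH:6]O1>>C1C[C@@H:1]2[O:5][N:7](C3CC3)[CH2:4][C@@H:6]2O1`, and the (methoxycarbonyl)methyl member as `COC(=O)C[N+:7](=[CH2:4])[O-:5].C1C[CH:1]=[CH:6]O1>>COC(=O)C[N:7]1[CH2:4][C@H:6]2OCC[C@H:1]2[O:5]1`. The varied group stands on N7, the middle atom of the dipole. On one side of N7 lies C4, a methylene end; on the other lies O5, which carries the formal negative charge. In the drawn reaction C4-C6 and O5-C1 form, and C4-N7 and C6-C1 each drop to a single bond. N7 forms no new bond: its group stands next to the two atoms of the dipole that do. The cyclopropyl member places a ring carbon directly on N7. The (methoxycarbonyl)methyl member places a methylene carbon there, and the ester group stands one atom beyond it.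

What happens to the barrier when the group on N7 is exchanged? Does the exchange reach C4-C6, O5-C1, or both, at the transition state? And where does each step end? This discussion keeps to the two calculated paths and leaves cause open.

What follows is electronic energy at ωB97M-V/def2-TZVP on geometries from B3LYP-D3(BJ)/def2-SVP in the gas phase, with each barrier counted from the separated molecules, wherever nothing else is named. The members are compared by their endo transition states, and the exo ones are left out. For this pair, going from the cyclopropyl member to the (methoxycarbonyl)methyl member lowers the barrier in electronic energy above the separated molecules at ωB97M-V/def2-TZVP//B3LYP-D3(BJ)/def2-SVP in the gas phase by 3.9 kcal/mol, from 19.9 kcal/mol to 16.0 kcal/mol.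

Now the transition states, taken bond by bond. Bond orders are Wiberg bond orders in the IAO basis, at B3LYP-D3(BJ)/def2-SVP. The inquiry starts at O5, the atom that bears the charge in the drawing and sits on N7. For the new carbon-oxygen bond at that atom, O5-C1 at the transition state of the cyclopropyl member, 2.16 Å, is shorter than that bond at the transition state of the (methoxycarbonyl)methyl member, 2.20 Å. Then comes C4-C6, along with the progress of the two new bonds and how evenly they form: the two members are about the same in the C4-C6 distance, the mean share of their change in bond order that the two forming bonds have made and the synchronicity, all at the transition state. And where does each transition state lie on its path? In the calculation, the transition state is early in both members.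

The product of the cyclopropyl member, `C1C[C@@H:1]2[O:5][N:7](C3CC3)[CH2:4][C@@H:6]2O1`, holds two fused five-membered rings, and the product of the (methoxycarbonyl)methyl member, `COC(=O)C[N:7]1[CH2:4][C@H:6]2OCC[C@H:1]2[O:5]1`, holds the same pair, with each group still on N7. For the end of the step, the reaction energy in electronic energy between the separate, relaxed molecules of the two sides at ωB97M-V/def2-TZVP//B3LYP-D3(BJ)/def2-SVP in the gas phase for the cyclopropyl member, -37.0 kcal/mol, is higher than that for the (methoxycarbonyl)methyl member, -40.5 kcal/mol. A second pair of barriers stands beside the first: the barrier in electronic energy above the separated molecules at B3LYP-D3(BJ)/def2-SVP in the gas phase for the cyclopropyl member, 13.9 kcal/mol, is higher than that for the (methoxycarbonyl)methyl member, 9.6 kcal/mol.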